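This case is useful because the forecast can be separated cleanly from the calculation. The forecaster could see the structures, the bonds that change, the level, the medium and what was asked. It could see no energy, no distance and no bond order of the computed path. What it could see was the reaction itself: `C[C:4](=[O:2])[O:7][C@H:9](c1ccccc1F)[CH3:3]>>C[C:4]([OH:2])=[O:7].Fc1ccccc1[CH:9]=[CH2:3]`. The step drawn here, read from left to right, is an ester pyrolysis (syn elimination of an acid from a carboxylic or carbonic ester).

On the left, C9 carries H, the methyl carbon C3 and a benzene ring with fluorine on the neighbouring ring carbon. O7 links C9 to the acyl carbon C4, and O2 is the carbonyl oxygen on C4. On the right, the former H3 sits on O2, C3 and C9 are joined by a double bond, and O7 is the carbonyl oxygen of the acid. As drawn, H3-O2 forms, while H3-C3 and C9-O7 break.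

The forecaster pictured a cyclic transition state of six atoms in which O2 takes H3 from C3 as C9-O7 stretches. It reasoned that the carbon-oxygen cleavage would run ahead of the hydrogen shift. It expected partial positive charge to gather on C9. The aryl ring and C3 should ease that charge, which should bring the barrier beneath that of a simple primary alkyl acetate. The ortho fluorine was thought to destabilise the benzylic position mildly. The conjugated alkene should help a little as well. For the geometry, the forecaster pictured C9-O7 as already well stretched. The forming H3-O2 bond should still be long. The forecaster reasoned that an advanced cleavage and an incomplete hydrogen shift should balance each other, and it judged the transition state central overall.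

The calculation now takes over. Barriers are counted from the minimum at the reactant end of the path; unless something else is named they are given in electronic energy, in the gas phase, at ωB97M-V/def2-TZVP//B3LYP-D3(BJ)/def2-SVP. For the height of the step, the computed path has a 47.2 kcal/mol barrier in electronic energy above the minimum at the reactant end of the path at ωB97M-V/def2-TZVP//B3LYP-D3(BJ)/def2-SVP in the gas phase. The blind forecast of 39.0 kcal/mol for the barrier in electronic energy above the minimum at the reactant end of the path at ωB97M-V/def2-TZVP//B3LYP-D3(BJ)/def2-SVP in the gas phase came out 8.2 kcal/mol too low. The step as a whole comes with a reaction energy in electronic energy between the minima at the two ends of the path at ωB97M-V/def2-TZVP//B3LYP-D3(BJ)/def2-SVP in the gas phase that comes to 10.0 kcal/mol.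

The geometry can be followed bond by bond. The ester starts out with H3-C3 at 1.10 Å at the reactant end of the path, and the optimised saddle point has H3-C3 at 1.27 Å at the transition state. On the oxygen side, the same structure has H3-O2 at 1.38 Å. The forecast of 1.30 Å for H3-O2 came out 0.08 Å too short, which counts as a hit. The acid formed in the step has H3-O2 at 0.98 Å at the product end of the path. For the carbon-oxygen bond, the ester begins with C9-O7 at 1.46 Å at the reactant end of the path, and the saddle point has C9-O7 at 2.14 Å at the transition state. The forecast of 2.10 Å for C9-O7 came out 0.04 Å too short, which counts as a hit. The optimised structure also has an angle H3-C3-C9-O7 of 7° at the transition state.

The motion across the saddle point comes next, with a single imaginary frequency of 1087i cm-1. H3-O2 makes up 54% of the stretching of the three forming and breaking bonds in the imaginary mode, and H3-C3 makes up 45% of the stretching of the three forming and breaking bonds in the imaginary mode. C9-O7 makes up 1% of the stretching of the three forming and breaking bonds in the imaginary mode.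

Bond orders give the remaining measure of the structure. By bond order is meant the Wiberg bond order in the IAO basis, by charge the IAO charge, at B3LYP-D3(BJ)/def2-SVP. The three bonds drawn as changing stand at H3-O2 with a bond order of 0.31 at the transition state, H3-C3 with a bond order of 0.53 and C9-O7 with a bond order of 0.28. In the heavy-atom frame of the ring, the calculation has C3-C9 with a bond order of 1.31, O7-C4 with a bond order of 1.46 and C4-O2 with a bond order of 1.43. Progress along each bond can then be stated directly: H3-O2 has covered 38% of the way to its product bond order, and H3-C3 has covered 45% of the way to its product bond order. C9-O7 has covered 69% of the way to its product bond order, and the three forming and breaking bonds have made 50% of their change in bond order on average. Along the path the bonds change in one stage. The blind forecast that the transition state would be central holds: this is a central transition state.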